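`F[C:7]([CH:4]=[CH2:2])=[CH2:3].CO/[CH:9]=[CH:5]/C=O`

I start with the bonds. C2-C9 forms. C3-C5 forms. These two new bonds join the ends of one molecule to the two alkene carbons of the other. Inside the four-carbon unit, C2-C4 drops to a single bond and C7-C3 drops to a single bond. Between them, C4-C7 rises to a double bond. In the other molecule, C9-C5 drops to a single bond.

Now the molecules. The diene is `F[C:7]([CH:4]=[CH2:2])=[CH2:3]`. It carries fluorine on C7, an inner carbon, and both of its ends, C2 and C3, are methylene ends. Its partner is `CO/[CH:9]=[CH:5]/C=O`. There C9 bears the methoxy group and C5 bears the aldehyde group. I write the whole change down as `F[C:7]([CH:4]=[CH2:2])=[CH2:3].CO/[CH:9]=[CH:5]/C=O>>CO[C@@H:9]1[CH2:2][CH:4]=[C:7](F)[CH2:3][C@H:5]1C=O`. The product is a six-membered carbon ring. The fluorine stays on C7, at the ring's double bond. The methoxy and aldehyde groups sit on neighbouring ring carbons.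

At the saddle point the reacting atoms form a ring of six atoms. The diene is s-cis there, and the approach is exo.

What is open? How high is the barrier? And how far does that single word stretch: does one saddle point give one number, or several? What does each level make of the same geometries? What does a surrounding medium do to the climb?

I fix a convention before I quote anything: the level is ωB97M-V/def2-TZVP//B3LYP-D3(BJ)/def2-SVP in the gas phase and the energies are given in electronic energy, unless something else is named; a barrier is counted from the separated molecules. In that convention the calculation finds a barrier of 26.0 kcal/mol in electronic energy above the separated molecules at ωB97M-V/def2-TZVP//B3LYP-D3(BJ)/def2-SVP in the gas phase.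

Next I keep the structures and change only the level. Side by side, on the geometries optimised at B3LYP-D3(BJ)/def2-SVP, the saddle point's and those of the minima on both sides, the barrier in electronic energy above the separated molecules in the gas phase comes to 19.0 kcal/mol at B3LYP-D3(BJ)/def2-SVP, 20.4 kcal/mol at PBE0-D3(BJ)/def2-TZVP, 22.1 kcal/mol at ωB97X-D/def2-SVP and 26.0 kcal/mol at ωB97M-V/def2-TZVP.

I take the shifts one at a time. Set against B3LYP-D3(BJ)/def2-SVP, PBE0-D3(BJ)/def2-TZVP//B3LYP-D3(BJ)/def2-SVP raises the barrier, counted from the separated molecules, by 1.4 kcal/mol, both in electronic energy in the gas phase. Set against B3LYP-D3(BJ)/def2-SVP, ωB97X-D/def2-SVP//B3LYP-D3(BJ)/def2-SVP raises the barrier, counted from the separated molecules, by 3.1 kcal/mol, both in electronic energy in the gas phase.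

Then I put a surrounding around the molecules. Going from the gas phase to a conductor-like polarizable continuum model of toluene at B3LYP-D3(BJ)/def2-SVP, in electronic energy, raises the barrier, counted from the separated molecules, by 1.2 kcal/mol. Going from the gas phase to the SMD (solvation model based on density) continuum model of toluene at B3LYP-D3(BJ)/def2-SVP, in electronic energy, moves the barrier, counted from the separated molecules, by 0.8 kcal/mol, which counts as about the same.

Two shifts remain. Going from the gas phase to a conductor-like polarizable continuum model of acetonitrile at B3LYP-D3(BJ)/def2-SVP, in electronic energy, raises the barrier, counted from the separated molecules, by 2.2 kcal/mol. Going from the gas phase to the SMD (solvation model based on density) continuum model of acetonitrile at B3LYP-D3(BJ)/def2-SVP, in electronic energy, raises the barrier, counted from the separated molecules, by 1.4 kcal/mol.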